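`c1ccc([C:8]2=[N:4][C@H:9](c3ccncc3)[CH2:5]2)cc1>>c1ccc([C:8](/[N:4]=[CH:9]\c2ccncc2)=[CH2:5])cc1`

`c1ccc([C:8]2=[N:4][C@H:9](C3CC3)[CH2:5]2)cc1>>c1ccc([C:8](/[N:4]=[CH:9]\C2CC2)=[CH2:5])cc1`

As drawn, from left to right, either reaction is a four-electron ring opening of a 1-azetine.

The single change between the two structures is the group on C9. The 4-pyridyl member has a pyridine ring there, attached through the carbon opposite the ring nitrogen; the cyclopropyl member has a cyclopropyl ring in that place. Everything else in the two drawings is the same. Each reactant contains a four-membered ring of three carbons and one nitrogen. Within that ring, C8 is double-bonded to N4 and single-bonded to C5, while N4 is single-bonded to C9 and C9 is single-bonded to C5. C8 carries a phenyl ring, C5 is a methylene carbon, and C9 is a stereocentre that bears one hydrogen beside the varied group. In both reactions C5-C9 breaks, which opens the ring, and no bond forms between atoms that were unbonded in the reactant. As drawn, C5-C8 rises to a double bond, N4-C9 rises to a double bond, and C8-N4 drops to a single bond. The varied group sits directly on a reacting atom, at one end of the bond that breaks. Each product is an open chain: C5 is a terminal methylene carbon double-bonded to C8, C8 keeps the phenyl ring and is single-bonded to N4, and N4 is double-bonded to C9, which bears hydrogen and the pyridyl or cyclopropyl group.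

Which barrier is the lower is said only for gaps over 1.0 kcal/mol; the two barriers have one kind of zero: the reactant at its lowest located minimum; every barrier below is an electronic energy in the gas phase; both levels are asked on one set of geometries, optimised at B3LYP-D3(BJ)/def2-SVP. At B3LYP-D3(BJ)/def2-SVP the calculation gives 34.9 kcal/mol for the 4-pyridyl member and 36.6 kcal/mol for the cyclopropyl member; the 4-pyridyl member's is the lower by 1.7 kcal/mol. At B3LYP-D3(BJ)/def2-TZVP one finds a barrier of 33.6 kcal/mol for the 4-pyridyl member and of 35.4 kcal/mol for the cyclopropyl member, a gap of 1.8 kcal/mol with the 4-pyridyl member as the lower. Going from B3LYP-D3(BJ)/def2-SVP to B3LYP-D3(BJ)/def2-TZVP, the barrier of the 4-pyridyl member moves by -1.3 kcal/mol, that of the cyclopropyl member by -1.2 kcal/mol; the gap between the two, counted as the cyclopropyl member's barrier less the 4-pyridyl member's, changes from +1.7 kcal/mol to +1.8 kcal/mol, by 0.1 kcal/mol. For the 399 pairs counted in this class, which 336 reactions make up, barriers move by 1.3 kcal/mol in the median, gaps by 0.3 kcal/mol, each taken without its sign; in eight of ten pairs the gap moves by 1.0 kcal/mol at most; 266 of the pairs have a gap that is called at B3LYP-D3(BJ)/def2-SVP: at B3LYP-D3(BJ)/def2-TZVP the order is kept in 243 of these, turned round in none and too close to call in 23; the count holds this pair too. Turning to a further pair of the class, the gap at B3LYP-D3(BJ)/def2-TZVP is usually found within 1.0 kcal/mol of the gap at B3LYP-D3(BJ)/def2-SVP; a barrier by itself moves by 1.3 kcal/mol in the median, at least twice as far as a gap (0.3 kcal/mol); what is counted is how the change of level carries through a pair, not the error of either level. This pair's gap moves by 0.1 kcal/mol, within the 1.0 kcal/mol that eight of ten keep; the 4-pyridyl member has the lower barrier at B3LYP-D3(BJ)/def2-SVP and at B3LYP-D3(BJ)/def2-TZVP alike: the order holds.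

How often such an estimate holds was counted on some computed cases of the class; for further cases it may hold less often.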